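A: Start from the drawing, `[CH3:6][N:2]=[CH2:3]`. N2 carries a methyl group at C6 and is doubly bonded to the methylene carbon C3. H6a and H6b both sit on C6, so the two leaving hydrogens share one carbon.

B: And the products?

A: `[N+:2](=[CH2:3])=[CH-:6]` and `[H][H]`. C6-H6a breaks, C6-H6b breaks, and H6a-H6b forms. C6 keeps one hydrogen and is drawn with a negative formal charge, N2 with a positive one.

B: What becomes of the link from C6 to nitrogen?

A: C6-N2 rises to a double bond in the drawing. N2 then stands between two double bonds as drawn, with C3 still a methylene end.

B: Which atoms close a ring at the saddle point?

A: C6, H6a and H6b make a three-membered ring of reacting atoms there. C6-N2 lies outside that ring.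

B: Where were the structures found?

A: The saddle point and the minima on both sides were optimised at B3LYP-D3(BJ)/def2-SVP in the gas phase. The other levels are single points on those structures.

B: Then my questions are these. How high is the barrier for pulling two hydrogens off one carbon? How does that number differ from level to level? Fix the convention before any number.

A: Here it is: what follows is electronic energy at B3LYP-D3(BJ)/def2-SVP in the gas phase wherever nothing else is named, with each barrier counted from the minimum at the reactant end of the path.

B: Begin with the shifts. Take away the dispersion term and keep everything else.

A: For that change, in electronic energy in the gas phase, the change from B3LYP-D3(BJ)/def2-SVP to B3LYP/def2-SVP//B3LYP-D3(BJ)/def2-SVP moves the barrier, counted from the minimum at the reactant end of the path, by 0.5 kcal/mol, which counts as about the same.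

B: Next in line is the level with another functional and the triple-zeta basis set.

A: There, in electronic energy in the gas phase, the change from B3LYP-D3(BJ)/def2-SVP to M06-2X/def2-TZVP//B3LYP-D3(BJ)/def2-SVP raises the barrier, counted from the minimum at the reactant end of the path, by 8.8 kcal/mol.

B: And the remaining level, with that same triple-zeta basis set?

A: According to the single point, in electronic energy in the gas phase, the change from B3LYP-D3(BJ)/def2-SVP to ωB97M-V/def2-TZVP//B3LYP-D3(BJ)/def2-SVP raises the barrier, counted from the minimum at the reactant end of the path, by 7.9 kcal/mol.

B: Now the barriers themselves, in the same order of levels.

A: For this loss of H6a and H6b from C6, the barrier in electronic energy above the minimum at the reactant end of the path in the gas phase, always with the saddle point and the minima on both sides as optimised at B3LYP-D3(BJ)/def2-SVP, comes to 79.2 kcal/mol at B3LYP-D3(BJ)/def2-SVP, 79.7 kcal/mol at B3LYP/def2-SVP, 88.0 kcal/mol at M06-2X/def2-TZVP and 87.0 kcal/mol at ωB97M-V/def2-TZVP.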